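As drawn, `CC(=O)[C:7]#[N+:5][N-:6]C.Cl[C:8]#[CH:9]>>CC(=O)[c:7]1[n:5][n:6](C)[c:8](Cl)[cH:9]1` places an acetyl group on C7 and a methyl group on N6, the two ends of the nitrile imine, with N5 between them, and a chlorine on C8 and a hydrogen on C9, the two ends of the alkyne. As drawn, from left to right, this step is a 1,3-dipolar cycloaddition of a nitrile imine to an alkyne. In the nitrile imine, C7 is triply bonded to N5, which carries the formal positive charge, and N5 is singly bonded to N6, which carries the formal negative charge. C7 has no hydrogen, and its one substituent is joined through the ketone carbon. The partner is chloroacetylene, a terminal alkyne with the triple bond C9-C8. Two bonds form, C7-C9 and N6-C8: the acetyl-bearing carbon meets the hydrogen-bearing carbon, and the methyl-bearing nitrogen meets the chlorine-bearing carbon. New in the product is a neutral five-membered ring with N5 and N6 adjacent, in which the triple bonds C7-N5 and C9-C8 of the reactants are drawn as ring bonds. Counted from the separated molecules: electronic energies, gas phase, geometries from B3LYP-D3(BJ)/def2-SVP throughout. This step's barrier reads 7.1 kcal/mol at B3LYP/def2-SVP and 2.0 kcal/mol at B3LYP-D3(BJ)/def2-SVP, a move by -5.1 kcal/mol. The 112 steps of its class computed alike show -6.0 kcal/mol in the median for that change, eight of ten between -7.6 kcal/mol and -4.8 kcal/mol: this step lies inside that span. For a next step of this class computed alike, add the class's median to its barrier at B3LYP/def2-SVP and allow 1.6 kcal/mol either way for the barrier at B3LYP-D3(BJ)/def2-SVP: in the class itself that held for eight of ten or more of the steps. Two distances for this step: 5.1 kcal/mol between its barriers at B3LYP/def2-SVP and at B3LYP-D3(BJ)/def2-SVP as they stand, 0.9 kcal/mol once the median is added (1.1 kcal/mol): the latter is within the allowance. This step is one of the 112 steps counted.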